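The 3-cyanophenyl member: `N#Cc1cccc([C:8]2=[CH:1][CH2:4][CH2:6]2)c1>>N#Cc1cccc([C:8]([CH:1]=[CH2:4])=[CH2:6])c1`. The 2-fluorophenyl member: `Fc1ccccc1[C:8]1=[CH:1][CH2:4][CH2:6]1>>Fc1ccccc1[C:8]([CH:1]=[CH2:4])=[CH2:6]`. Each of the two reactions drawn here, read from left to right, is an electrocyclic ring opening of a cyclobutene. The single change between the two structures is the aryl group on C8: a phenyl ring with a cyano group in the 3-cyanophenyl member, a phenyl ring with a fluorine atom in the 2-fluorophenyl member. Each reactant is a cyclobutene with one aryl substituent on an alkene carbon, and its ring holds four carbon atoms. In both members C8 is doubly bonded to C1, C1 is joined to the methylene carbon C4, C4 to the methylene carbon C6, and C6 back to C8. The C4-C6 bond breaks. C1-C8 drops to a single bond, C4-C1 rises to a double bond, and C8-C6 rises to a double bond. The aryl group stands directly on C8, a reacting atom whose three neighbours are C1, C6 and the aryl ring carbon. On that ring, the cyano group stands meta to the carbon bonded to C8, and the fluorine atom stands ortho to it, on the adjacent ring carbon. Each product is an open-chain conjugated diene, with the carbon chain C4, C1, C8, C6 and the aryl group on C8.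

The numbers compared are electronic energies at B3LYP-D3(BJ)/def2-SVP; the geometries come from the gas phase for both media; for either member a barrier is the height above the reactant at its lowest located minimum; two barriers that lie 1.0 kcal/mol or less apart count as too close to call. For the 3-cyanophenyl member the barrier in the gas phase is 35.4 kcal/mol, for the 2-fluorophenyl member it is 37.0 kcal/mol, a gap of 1.6 kcal/mol with the 3-cyanophenyl member as the lower. In a conductor-like polarizable continuum model of toluene, the 3-cyanophenyl member has a barrier of 35.4 kcal/mol and the 2-fluorophenyl member one of 36.9 kcal/mol; the gap is 1.5 kcal/mol, and the lower barrier is the 3-cyanophenyl member's. Going from the gas phase to the conductor-like model of toluene, the barrier of the 3-cyanophenyl member moves by 0.0 kcal/mol, that of the 2-fluorophenyl member by -0.1 kcal/mol; taken as the 2-fluorophenyl member's barrier less the 3-cyanophenyl member's, the gap is +1.6 kcal/mol in the gas phase and +1.5 kcal/mol in the conductor-like model of toluene, a move of 0.1 kcal/mol. With 177 pairs of 120 reactions of this class counted, a gap moves by 0.1 kcal/mol in the median where a barrier moves by 0.1 kcal/mol (sizes alone), and by 0.2 kcal/mol or less in eight pairs of ten; among the 110 pairs with a called gap in the gas phase the order is the same in the conductor-like model of toluene for 108, the other way round for none and too close to call for 2; this pair is among those counted. For a further pair of this class, the gap in the conductor-like model of toluene is estimated as the gap in the gas phase, plus or minus 0.2 kcal/mol in eight cases of ten; a single barrier moves no further here than a gap: 0.1 kcal/mol in the median against 0.1 kcal/mol; none of these numbers says how accurate the continuum model is. With 0.1 kcal/mol, the move of this pair's gap lies within the allowance of 0.2 kcal/mol; and the order stands: the lower barrier is the 3-cyanophenyl member's in the gas phase and in the conductor-like model of toluene.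

How often such an estimate holds was counted on some computed cases of the class; for further cases it may hold less often.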